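`[CH:2](C)(C)[c:5]1[n:6](-[c:8]2[c:1](ccc[cH:3]2)[Cl:10])[c:9]2[cH:4]cc(cc2n1)C(O)=O`

The part that moves is the N6-C8 bond, which ties a chlorine-bearing benzene ring to a ring nitrogen of a benzimidazole: `[CH:2](C)(C)[c:5]1[n:6](-[c:8]2[c:1](ccc[cH:3]2)[Cl:10])[c:9]2[cH:4]cc(cc2n1)C(O)=O`. The motion is a biaryl-type turn through the plane. Let me sort out the rest of the drawing first: C5 sits between the imidazole nitrogens and carries an isopropyl group, and a carboxylic acid hangs on the fused benzene ring, away from the bond that turns. Both geometries and energies are those of OrbMol v2 (a neural network potential). Now for the neighbours of the moving bond. Next to the axis, C9 belongs to a fused ring, C5 bears a branched alkyl carbon, C3 bears a hydrogen and C1 bears a chlorine. The drawing gives me connections and leaves the motion open, and I want answers to a few things. Which ring edge meets which when the rings line up? How far does the twist travel? Which atoms come together on each side? Does the bond at the centre respond, and do the angles around it? What does the crossing cost, and do the end forms differ in energy? At the top of the barrier C5 faces C3 and C9 faces C1. The twist of one ring against the other moves from about 75° through 14° at the top of the barrier to about 75°. The torsion C5-N6-C8-C1 measures -172° at the top of the barrier. Next, the contacts on the rim, starting from the isopropyl side. Where C5 passes C3, the nearest approach is H2···H3 at 1.68 Å. Where C9 passes C1, H4···Cl10 closes to 2.37 Å at the top of the barrier. Then the atoms at the centre of the turn. In the starting form N6-C8 is 1.42 Å, at the top of the barrier 1.44 Å, in the final form 1.42 Å. The angle N6-C8-C1 is 121° in the starting form, 129° at the top of the barrier and 121° in the final form. On to the energy bookkeeping. The zero is the first minimum, in gas-phase electronic energy. The full passage carries a 33.1 kcal/mol barrier. A single initial conformer stands behind the barrier. The end minus the start is 0.2 kcal/mol, too little to call one the lower. The potential imitates ωB97M-V in def2-TZVPD. These notes follow a single route through the plane. A second flat form, C5 beside C1, was left out.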